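Which groups sit on the reacting atoms of `COC(=O)[C:6](C#N)=[N+:9]=[N-:8].C[CH:5]=[CH2:2]>>COC(=O)[C@:6]1(C#N)[N:9]=[N:8][CH2:2][C@@H:5]1C`? In the diazo compound `COC(=O)[C:6](C#N)=[N+:9]=[N-:8]`, C6 carries a methyl ester group and a cyano group, and its third neighbour is N9, joined by a double bond. N9 bears the formal positive charge and the terminal N8 bears the formal negative charge. In the alkene `[CH2:2]=[CH:5]C`, C5 carries a methyl group and one hydrogen, and C2 is a methylene end with two hydrogens.

Which atoms become bonded? The product `COC(=O)[C@:6]1(C#N)[N:9]=[N:8][CH2:2][C@@H:5]1C` settles that. C6 is joined to C5, the alkene carbon with the methyl group, and N8 is joined to C2, the methylene end. The chain C6, N9, N8 thus takes up both alkene carbons, one at each of its ends.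

What does the product look like? Walking round it gives C6, N9, N8, C2, C5 and back to C6: a five-membered ring with adjacent nitrogens joined by a double bond. C6 has four single bonds, to the ester carbon, the cyano carbon, N9 and C5. C6 and C5 are both stereocentres as drawn, and the product carries no formal charges.

Which drawn bonds are altered, and does anything leave? C6-N9 drops to a single bond, and C5-C2 drops to a single bond. All the atoms of both reactants stand in the product, and no hydrogen changes its place.

What stands at the saddle point? There the reacting atoms form a ring of five atoms: C6, N9, N8, C2 and C5.

Each number in a solvent rests on single points at the gas-phase geometries, in electronic energy at B3LYP-D3(BJ)/def2-SVP, and is set against the gas phase; the barrier is counted from the complex of the two partners; up to 0.5 kcal/mol counts as about the same. For this step the calculation finds a barrier of 21.6 kcal/mol in the gas phase. In the conductor-like model acetonitrile leaves the barrier unchanged to the tenth of a kcal/mol and toluene leaves it unchanged to the tenth of a kcal/mol: both count as about the same as in the gas phase. In SMD acetonitrile lowers the barrier by 0.6 kcal/mol and toluene lowers it by 0.3 kcal/mol: the second counts as about the same as in the gas phase. The two continuum models part most for acetonitrile: SMD gives a barrier 0.6 kcal/mol lower than the conductor-like model.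

The charges are IAO charges. The labelled atoms are C6, the carbon bearing the ester and cyano groups, the nitrogens N9 and N8, and the alkene carbons C5 and C2; at them C6-C5 and N8-C2 form, while C6-N9 and C5-C2 each drop to a single bond. Signs aside, the labelled atoms bear 0.27 e less charge at the transition state than at the reactant end of the path. In every 100 steps computed alike whose labelled atoms bear over 0.10 e less charge, signs aside, at the transition state, acetonitrile in the conductor-like model lowers the barrier in 31, raises it in 32 and leaves it about the same in 37: this step belongs to the 37 with about the same barrier; in SMD acetonitrile lowers this step's barrier.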